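In the reaction `C[S@:5]([CH2:8][C:3](c1cccc(C(F)(F)F)c1)=[CH2:4])=[O:9]>>C[S:5][O:9][CH2:4][C:3](c1cccc(C(F)(F)F)c1)=[CH2:8]`, the sulfur S5 on the left carries a methyl group, the doubly bonded oxygen O9 and the methylene carbon C8, and the drawing gives S5 a defined configuration. Next to C8 stands C3, which holds a phenyl ring with a trifluoromethyl group in the meta position and is doubly bonded to the methylene end C4.

As drawn, from left to right, this step is a [2,3]-sigmatropic rearrangement of an allylic sulfoxide or selenoxide (the Mislow-Evans type).

The molecule on the left is a sulfoxide whose allylic unit runs from C8 through C3 to C4; the molecule on the right is a sulfenate ester. The new bond C4-O9 forms at the methylene end that carries no sulfur or oxygen in the reactant, and C8-S5 breaks. C3-C8 rises to a double bond, whereas C4-C3 drops to a single bond, and S5-O9 also drops to a single bond. C8 is the saturated carbon bound to sulfur on the left and the alkene end on the right, and C4 is the alkene end on the left and the saturated carbon bound to oxygen on the right. In the product, O9 has two single bonds, one to S5 and one to C4, and the drawing gives S5 no configuration. At the saddle point, S5, O9, C4, C3 and C8 form a ring of five atoms.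

No structure was relaxed in a solvent model: each such model acts on the gas-phase geometries as they are; the barriers told here are electronic energies, all at B3LYP-D3(BJ)/def2-SVP; each barrier stands above the reactant at its lowest located minimum. This step's barrier is 13.1 kcal/mol in the gas phase and 14.7 kcal/mol in a conductor-like polarizable continuum model of toluene, and the shift is +1.6 kcal/mol. With 157 steps of this class counted, the shifts centre on a median of +1.5 kcal/mol, with eight of ten inside +1.0 kcal/mol to +1.8 kcal/mol; this step belongs to those counted and lies within that span. When a further step of the class is taken up, its barrier in the gas phase plus 1.5 kcal/mol stands for the one in the conductor-like model of toluene, in most cases within 0.5 kcal/mol, the span's greatest distance from the median; the margin speaks of the shift alone and leaves open whether the continuum model is right. Carried out on this step, the rule gives 13.1 kcal/mol plus 1.5 kcal/mol, that is 14.6 kcal/mol, beside 14.7 kcal/mol computed in the conductor-like model of toluene; the two lie 0.1 kcal/mol apart, inside the margin; had nothing been added, 1.6 kcal/mol would lie between the two.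

How often such an estimate holds was counted on some computed cases of the class; for further cases it may hold less often.

B3LYP-D3(BJ)/def2-SVP puts this step's gas-phase barrier too low: on the same geometries ωB97M-V/def2-TZVP gives 25.4 kcal/mol.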